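`C/[CH:1]=[CH:7]\[CH:8]=[CH2:9].CN(C)C(=O)[C:5]#[CH:6]`

The ring of reacting atoms at the saddle point of this step has six members, C1, C7, C8, C9, C6 and C5, and the step is drawn as `C/[CH:1]=[CH:7]\[CH:8]=[CH2:9].CN(C)C(=O)[C:5]#[CH:6]>>CN(C)C(=O)[C:5]1=[CH:6][CH2:9][CH:8]=[CH:7][C@@H:1]1C`.

Which bonds change along that ring? The diene `[CH2:9]=[CH:8]/[CH:7]=[CH:1]\C` carries a methyl group on C1, and C9 is its methylene end. The alkyne `[CH:6]#[C:5]C(=O)N(C)C` carries the dimethylamide group on C5, and C6 bears a hydrogen. Two bonds form, C9-C6 and C1-C5. C9-C8 and C7-C1 each drop to a single bond, and C8-C7 rises to a double bond. C6 and C5, joined by a triple bond on the left, are joined by a double bond in the product `C[C@H]1C=CCC=C1C(=O)N(C)C`.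

What kind of step is this? The step drawn here, read from left to right, is a Diels-Alder reaction with an alkyne as the dienophile. Turning an acyl group about its bond to the alkyne carbon can give more than one saddle point, and only one of them is given here, so its barrier is not shown to be the lowest; a check of eight reactions of amide, aldehyde, trifluoromethyl ketone and diester alkynes (b3lyp-d3bj with def2-svp, up to five starts each) found two to four, the two lowest about the same in height on six, close on two.

At which level was this saddle point found? It was optimised, along with the minima on both sides, at B3LYP-D3(BJ)/def2-SVP. Every other level in this account is a single point on those geometries.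

Two questions stay open. How high is the barrier at the level of the geometry, and how far does the number differ at the other two levels? For both, what follows is electronic energy at B3LYP-D3(BJ)/def2-SVP in the gas phase, with each barrier counted from the separated molecules, wherever nothing else is named.

What does each change of level do? The first change is one of basis set, with the functional kept: in electronic energy in the gas phase, the change from B3LYP-D3(BJ)/def2-SVP to B3LYP-D3(BJ)/def2-TZVP//B3LYP-D3(BJ)/def2-SVP raises the barrier, counted from the separated molecules, by 3.6 kcal/mol. The second change is one of functional, with the basis set kept: in electronic energy in the gas phase, the change from B3LYP-D3(BJ)/def2-SVP to ωB97X-D/def2-SVP//B3LYP-D3(BJ)/def2-SVP raises the barrier, counted from the separated molecules, by 4.5 kcal/mol.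

What are the barriers themselves? In the same order of levels, the barrier in electronic energy above the separated molecules in the gas phase, always with the saddle point and the minima on both sides as optimised at B3LYP-D3(BJ)/def2-SVP, comes to 15.9 kcal/mol at B3LYP-D3(BJ)/def2-SVP, 19.5 kcal/mol at B3LYP-D3(BJ)/def2-TZVP and 20.4 kcal/mol at ωB97X-D/def2-SVP.

What does the reaction energy come to, from the two reactants to the ring of the product? The calculation gives a -65.9 kcal/mol reaction energy at B3LYP-D3(BJ)/def2-SVP in the gas phase, in electronic energy, between the separate, relaxed molecules of the two sides. With the change of basis set, the value is a -58.1 kcal/mol reaction energy at B3LYP-D3(BJ)/def2-TZVP//B3LYP-D3(BJ)/def2-SVP in the gas phase, in electronic energy, between the separate, relaxed molecules of the two sides. With the change of functional, the value is a -72.3 kcal/mol reaction energy at ωB97X-D/def2-SVP//B3LYP-D3(BJ)/def2-SVP in the gas phase, in electronic energy, between the separate, relaxed molecules of the two sides.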